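The reaction `C[C:9]1=[C:8](c2cccc(Cl)c2)[CH2:2][N:1]=[N:7][CH2:3]1>>C[C:9]([C:8](c1cccc(Cl)c1)=[CH2:2])=[CH2:3].[N:1]#[N:7]` asks for two bonds to be broken, C2-N1 and C3-N7, and for no new link between atoms to be made: every bond that remains joins atoms already joined in the reactant. The reactant `C[C:9]1=[C:8](c2cccc(Cl)c2)[CH2:2][N:1]=[N:7][CH2:3]1` is a six-membered ring, read around as N1, N7, C3, C9, C8, C2. N1 and N7 are joined by a double bond, C2 and C3 are methylene carbons each bonded to one nitrogen, and C8 and C9 carry the double bond between the ring carbons. C9 bears the methyl group and C8 bears the meta-chlorophenyl group. Both groups stay as drawn in the product. Cutting C2-N1 and C3-N7 frees the two nitrogen atoms as one molecule, `[N:1]#[N:7]`, and N7-N1 rises to a triple bond. The four ring carbons stay connected in the chain C2, C8, C9, C3 and leave as `[CH2:3]=[C:9](C)[C:8](=[CH2:2])c1cccc(Cl)c1`. In that chain C2-C8 and C9-C3 rise to double bonds and C8-C9 drops to a single bond, so the double bond of the ring has moved outward to both ends of the chain. Counting electron pairs gives the same account: the pairs of the two breaking bonds and one pair of C8-C9, three pairs in all, reappear as the added bond in each of C2-C8, C9-C3 and N7-N1. One molecule thus becomes two, and the diene carries both substituents on its inner carbons, C8 and C9. How high is the barrier of this step? Energies are electronic, at B3LYP-D3(BJ)/def2-SVP; the barrier is counted from the minimum at the reactant end of the path; each number in a solvent rests on single points at the gas-phase geometries and is set against the gas phase; 0.5 kcal/mol or less counts as about the same. For the loss of dinitrogen from the ring, the calculation arrives at a barrier of 11.7 kcal/mol in the gas phase. In the conductor-like model acetonitrile raises the barrier by 2.2 kcal/mol and toluene raises it by 1.2 kcal/mol. In SMD acetonitrile raises the barrier by 3.1 kcal/mol and toluene raises it by 1.8 kcal/mol. The two continuum models part most for acetonitrile: SMD gives a barrier 0.9 kcal/mol higher than the conductor-like model. The charges are IAO charges. The labelled atoms are the two ring nitrogens N1 and N7, the methylene carbons C2 and C3, and the ring carbons C8 and C9, where C2-N1 and C3-N7 break, C2-C8 and C9-C3 rise to double bonds, C8-C9 drops to a single bond and N7-N1 rises to a triple bond. At the transition state the labelled atoms bear about as much charge, signs aside, as at the reactant end of the path. Take 100 steps computed alike whose labelled atoms bear about as much charge, signs aside, at the transition state: acetonitrile in the conductor-like model lowers the barrier in 51 of them, leaves it about the same in 33 and raises it in 16; this step is among the 16 with the higher barrier; in SMD acetonitrile raises this step's barrier.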